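Student: When only the level of theory changes and the structures stay as they are, what happens to the barrier of this step?

Tutor: Let us begin with the drawing: `Br[C:3]([CH:9]=[CH2:4])=[CH2:5].Fc1cc(F)cc(C[CH:8]=[O:7])c1>>Fc1cc(F)cc(C[C@H:8]2[CH2:4][CH:9]=[C:3](Br)[CH2:5][O:7]2)c1`. In the bromine-bearing molecule, the bromine sits on C3. That same carbon carries the methylene end C5 and is joined to C9, which in turn carries the methylene end C4. In the other molecule, the aldehyde carbon C8 is double-bonded to O7. C8 also carries a methylene group, and that group links it to a benzene ring with two fluorine atoms.

The step drawn here, read from left to right, is a hetero-Diels-Alder reaction of a diene with a heterodienophile.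

Two bonds form, C4-C8 and C5-O7. C8-O7 drops to a single bond, C3-C5 and C4-C9 each drop to a single bond, and C9-C3 rises to a double bond. The drawn product holds a six-membered ring with one oxygen in it, and the bromine stays on C3. At the saddle point the reacting atoms form a ring of six atoms, and the shape is endo.

That saddle point and the minima on both sides were optimised at B3LYP-D3(BJ)/def2-SVP. Every other level here is a single point on those geometries. Now your question can be put precisely. What does each other level do to the barrier, and where does each barrier then stand? Energies are given in electronic energy at B3LYP-D3(BJ)/def2-SVP in the gas phase and a barrier is counted from the separated molecules, unless something else is named.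

Let us take the shifts one level at a time. We begin with a change of basis set and functional term together, and with B3LYP-D3(BJ)/def2-SVP as the reference, B3LYP/6-31G(d)//B3LYP-D3(BJ)/def2-SVP gives a barrier, counted from the separated molecules, that is 11.2 kcal/mol higher, in electronic energy in the gas phase. On that same basis set comes the next level, and with B3LYP-D3(BJ)/def2-SVP as the reference, B3LYP-D3(BJ)/6-31G(d)//B3LYP-D3(BJ)/def2-SVP gives a barrier, counted from the separated molecules, that is 1.1 kcal/mol lower, in electronic energy in the gas phase. A third functional on that basis set is the next case, and with B3LYP-D3(BJ)/def2-SVP as the reference, M06-2X/6-31G(d)//B3LYP-D3(BJ)/def2-SVP gives a barrier, counted from the separated molecules, that is 3.1 kcal/mol higher, in electronic energy in the gas phase. Back on the basis set of the geometry, with another functional, with B3LYP-D3(BJ)/def2-SVP as the reference, PBE0-D3(BJ)/def2-SVP//B3LYP-D3(BJ)/def2-SVP gives a barrier, counted from the separated molecules, that is 1.2 kcal/mol lower, in electronic energy in the gas phase.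

And the barriers themselves? Set side by side, one set of structures, the saddle point and the minima on both sides as optimised at B3LYP-D3(BJ)/def2-SVP, gives a barrier in electronic energy above the separated molecules in the gas phase of 17.1 kcal/mol at B3LYP-D3(BJ)/def2-SVP, 28.3 kcal/mol at B3LYP/6-31G(d), 16.0 kcal/mol at B3LYP-D3(BJ)/6-31G(d), 20.2 kcal/mol at M06-2X/6-31G(d) and 15.9 kcal/mol at PBE0-D3(BJ)/def2-SVP.

You may also ask about the far end of the path: what separates the two sides of the reaction at each level? The step carries a -30.0 kcal/mol reaction energy in electronic energy between the separate, relaxed molecules of the two sides at B3LYP-D3(BJ)/def2-SVP in the gas phase. Taking the single points in the same order, the calculation has a -24.4 kcal/mol reaction energy in electronic energy between the separate, relaxed molecules of the two sides at B3LYP/6-31G(d)//B3LYP-D3(BJ)/def2-SVP in the gas phase. Next stands a -30.4 kcal/mol reaction energy in electronic energy between the separate, relaxed molecules of the two sides at B3LYP-D3(BJ)/6-31G(d)//B3LYP-D3(BJ)/def2-SVP in the gas phase. Then comes a -36.5 kcal/mol reaction energy in electronic energy between the separate, relaxed molecules of the two sides at M06-2X/6-31G(d)//B3LYP-D3(BJ)/def2-SVP in the gas phase. The last entry is a -38.6 kcal/mol reaction energy in electronic energy between the separate, relaxed molecules of the two sides at PBE0-D3(BJ)/def2-SVP//B3LYP-D3(BJ)/def2-SVP in the gas phase.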